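Begin with what stays the same in both reactions. The partner `CC(C)=[O+][O-]` is the identical molecule each time, and each time it meets a thiol whose sulfur sits on a carbon bearing two methyl groups. Here is the ethyl case as drawn: `C[C:6](C)=[O+:1][O-:3].CCC(C)(C)[SH:4]>>CCC(C)(C)[S:4][C:6](C)(C)[O:1][OH:3]`. Read it atom by atom, as you would at the board. C6-S4 forms, S4-H4 breaks and O3-H4 forms. The product holds the chain S4, C6, O1, O3, H4, and C6 ends up carrying two methyl groups, O1 and S4.

What changes, then? One group. The ethyl group gives way to a methoxycarbonyl group, and the thiol becomes `COC(=O)C(C)(C)[SH:4]`. Where does that group sit? It stands on the carbon that carries S4, next to an atom that gains and loses a bond, and that carbon itself keeps all its drawn bonds. You now have two questions in front of you. What does this one change do to the barrier? And do the three bonds share out their change in the same way in both members?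

Take the barrier. The setting, unless another is named: electronic energy, ωB97M-V/def2-TZVP//B3LYP-D3(BJ)/def2-SVP, the gas phase, with a barrier measured from the separated molecules. Read the signs with care from here on. In the calculation, going from the ethyl member to the methoxycarbonyl member lowers the barrier in electronic energy above the separated molecules at ωB97M-V/def2-TZVP//B3LYP-D3(BJ)/def2-SVP in the gas phase by 2.6 kcal/mol, from -1.1 kcal/mol to -3.7 kcal/mol. Try the comparison again with the method that produced the geometries: the barrier in electronic energy above the separated molecules at B3LYP-D3(BJ)/def2-SVP in the gas phase for the methoxycarbonyl member, -9.4 kcal/mol, is lower than that for the ethyl member, -6.7 kcal/mol.

Now go to the transition states. By bond order is meant the Wiberg bond order in the IAO basis, at B3LYP-D3(BJ)/def2-SVP. Where do they stand on the path? The transition state is early in both members.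

S4 is the reacting atom attached to the carbon with the varied group, and two of the bonds in play end at it. Start with C6-S4, the new bond from sulfur to the partner. How far has it come? The share of its change in bond order that C6-S4 has made at the transition state of the ethyl member, 27%, is larger than that at the transition state of the methoxycarbonyl member, 16%. Stay at the sulfur and look at S4-H4. The share of its change in bond order that S4-H4 has made at the transition state of the ethyl member, 27%, is smaller than that at the transition state of the methoxycarbonyl member, 36%. Then move along the hydrogen to O3-H4. The share of its change in bond order that O3-H4 has made at the transition state of the ethyl member, 28%, is smaller than that at the transition state of the methoxycarbonyl member, 38%.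

How do the two bonds to H4 stand within each member? At the transition state of the ethyl member, O3-H4 and S4-H4 are about equally far along, and at the transition state of the methoxycarbonyl member, O3-H4 and S4-H4 are about equally far along. What about all three bonds averaged? The mean share of their change in bond order that the three forming and breaking bonds have made at the transition state of the ethyl member, 27%, and that at the transition state of the methoxycarbonyl member, 30%, are about the same. And how evenly do they change? The synchronicity at the transition state of the ethyl member, 0.98, is larger than that at the transition state of the methoxycarbonyl member, 0.76.

Where does the step end? The reaction energy in electronic energy between the separate, relaxed molecules of the two sides at ωB97M-V/def2-TZVP//B3LYP-D3(BJ)/def2-SVP in the gas phase for the ethyl member, -38.7 kcal/mol, is higher than that for the methoxycarbonyl member, -44.1 kcal/mol.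

One last look at the bond you started with. Does the share of C6-S4 go along with the barrier here?

In this pair the lower barrier in electronic energy above the separated molecules at ωB97M-V/def2-TZVP//B3LYP-D3(BJ)/def2-SVP in the gas phase goes with the smaller share of its change in bond order that C6-S4 has made at the transition state.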